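The bonds to be broken in `O=C[C:3]1=[C:6](c2ccccc2)[C@@H:1]2CC[C@H:4]1[C:5]2=[O:8]>>O=C[C:3]1=[CH:4]CC[CH:1]=[C:6]1c1ccccc1.[C-:5]#[O+:8]` are C1-C5 and C4-C5, and none between new partners has to be made. The reactant is a ketone: C5 carries O8 as its carbonyl oxygen, holds no hydrogen, and is joined to C1 and C4. C1 and C4 each bear one hydrogen and are linked to each other along two other paths. One path runs through two methylene groups, each of C1 and C4 being bonded to one of them. The other path runs through C6 and C3, which are joined by a double bond. These two paths close a ring of six carbon atoms. C6 stands next to C1 and bears a phenyl group; C3 stands next to C4 and bears a formyl group, whose carbon is bonded directly to C3. C5 leaves with O8 as carbon monoxide, a molecule of two atoms, and C5-O8 rises from a double to a triple bond. The other product is a diene: C1-C6 and C3-C4 each rise to a double bond, C6-C3 drops to a single bond, and each of C1 and C4 now bears one hydrogen and no bond to C5. As drawn, this reaction is a cheletropic loss of carbon monoxide from a cyclic ketone to a diene; a card (a summary in numbers, counted over reactions of one class) of that class is counted over 53 such reactions that we have computed ourselves; they all start from a norborn-2-en-7-one with hydrogen or a methoxy, methoxycarbonyl, methyl, phenyl or trifluoromethyl group on a double-bond carbon of the ring; they have 14 to 20 non-hydrogen atoms in all. The card's reactions differ from one another in the group on the other double-bond carbon. At ωB97M-V/def2-TZVP//B3LYP-D3(BJ)/def2-SVP in the gas phase, all energies are electronic; a barrier counts from the minimum at the reactant end of the path. The card's median barrier is 37.9 kcal/mol, and eight of ten of its barriers lie between 36.0 kcal/mol and 39.9 kcal/mol. Estimating each member by the median of all the others gives a mean absolute error of 1.2 kcal/mol, and 81% of the members come out within two kcal/mol. The card's estimate for this reaction, made without it, comes to 37.9 kcal/mol. Computed, this reaction's barrier comes to 37.9 kcal/mol. Held against the range that eight in ten of the card's barriers fill, this barrier lies inside it. The estimate came out exactly right, to the tenth; the card's mean error is 1.2 kcal/mol. Of the two breaking bonds the card counts, in each reaction, the shorter and the longer; at the saddle point, in eight of ten of the card's reactions the shorter breaking bond (C4-C5 here) measures between 2.03 Å and 2.10 Å; the card's estimate is 2.07 Å, the calculated length 2.03 Å; in eight of ten of the card's reactions the longer breaking bond (C1-C5 here) measures between 2.11 Å and 2.23 Å; the card's estimate is 2.14 Å, the calculated length 2.24 Å.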